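`[CH:4]#[N+:6][CH2-:5].C[C:3](C=O)=[CH2:9]>>C[C@:3]1(C=O)[CH2:5][N:6]=[CH:4][CH2:9]1`

`[CH:4]#[N+:6][CH2-:5].C[C:3](C1CC1)=[CH2:9]>>C[C@@:3]1(C2CC2)[CH2:5][N:6]=[CH:4][CH2:9]1`

The pair shown is made of two reactions of a single class: each time, from left to right as drawn, a 1,3-dipolar cycloaddition of a nitrile ylide to an alkene.

Single change between the two structures: the formyl member carries a formyl group on C3, the cyclopropyl member a cyclopropyl group on C3. Left-hand side of each reaction: the nitrile ylide, with C4 triple-bonded to N6 and the methylene end C5 on N6, plus the alkene, with C9 as its methylene end and C3 as the carbon bearing the methyl and the changed group. Right-hand side: one molecule, a five-membered ring of C3, C5, N6, C4 and C9. For both members, C4-C9 and C5-C3 are the new bonds, C9-C3 drops to a single bond, and the triple bond at C4 drops to a double bond. The formal charges on N6 and C5 are gone. The changed group stands on C3 on each side, directly on an atom whose bonds change.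

Only the kind of energy changes; level and medium stay B3LYP-D3(BJ)/def2-SVP and the gas phase; a difference of 1.0 kcal/mol or less is too close to call; above that, the lower reaction energy is the more negative or less positive one; the structures of reactants and products were optimised once, at B3LYP-D3(BJ)/def2-SVP, and their harmonic frequencies come from that level too; a reaction energy is, for both members, the difference between the separate, relaxed molecules of the two sides, left-hand side subtracted from right-hand side; the zero-point-corrected energy of a molecule is its electronic energy together with what its harmonic vibrations hold at absolute zero.

The formyl member has a reaction energy of -65.7 kcal/mol in electronic energy, the cyclopropyl member one of -67.8 kcal/mol: a difference of 2.1 kcal/mol, and the cyclopropyl member lies lower.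

The formyl member's reaction energy in the zero-point-corrected energy amounts to -59.6 kcal/mol, the cyclopropyl member's to -61.5 kcal/mol; the two differ by 1.9 kcal/mol, with the cyclopropyl member the lower.

The difference, the cyclopropyl member's reaction energy less the formyl member's, is what a formal exchange would cost or give: the cyclopropyl member's reaction forwards together with the formyl member's backwards.

The formyl member's reaction energy shifts by +6.1 kcal/mol between electronic energy and the zero-point-corrected energy; the cyclopropyl member's shifts by +6.3 kcal/mol; the difference was -2.1 kcal/mol and becomes -1.9 kcal/mol: a change of 0.2 kcal/mol.

In this class, where 328 pairs of 315 reactions are counted, this change of the kind of energy shifts a reaction energy by 6.1 kcal/mol and the difference within a pair by 0.2 kcal/mol, median sizes; in eight pairs out of ten the difference changes by at most 0.4 kcal/mol; 225 pairs can be ranked in electronic energy, and in the zero-point-corrected energy the ranking is unchanged in 219, reversed in none and lost, as too close, in 6; this pair was itself counted for the class.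

On a further pair from this class, estimate the difference in the zero-point-corrected energy by the one in electronic energy; eight times out of ten the two lie within 0.4 kcal/mol; the ranking is kept in 219 of 225 ranked pairs; a difference changes by 0.2 kcal/mol in the median, a reaction energy on its own shifts by 6.1 kcal/mol: at least twice as much; the counts compare one setting with the other and give no verdict on the harmonic treatment.

Held against that rule, this pair's difference changes by 0.2 kcal/mol, within the rule's 0.4 kcal/mol; and the cyclopropyl member keeps the lower reaction energy from electronic energy to the zero-point-corrected energy.

How often such an estimate holds was counted on some computed cases of the class; for further cases it may hold less often.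

The electronic reaction energies are better taken from ωB97M-V/def2-TZVP, which on the same geometries gives -72.7 kcal/mol for the formyl member and -74.5 kcal/mol for the cyclopropyl member.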